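I start with what the forecaster could see, and what not. It saw two drawn molecules, the list of bonds that change, the level and the medium. It saw no energy, no length and no bond order from the calculation. I want to walk the same road and then check each stop.

The structures come before anything else. Partner A is `[CH2:4]=[CH:1]/[CH:8]=[CH:3]/C(F)(F)F`, which bears C1, C3, C4 and C8, and partner B is `CO/[CH:9]=[CH:6]/[N+](=O)[O-]`, which bears C6 and C9. The whole step, with labels, is `FC(F)(F)/[CH:3]=[CH:8]/[CH:1]=[CH2:4].CO/[CH:9]=[CH:6]/[N+](=O)[O-]>>CO[C@H:9]1[CH2:4][CH:1]=[CH:8][C@H:3](C(F)(F)F)[C@@H:6]1[N+](=O)[O-]`. Partner A is a four-carbon chain running C4, C1, C8, C3. C4 is a methylene end. C3 bears the trifluoromethyl group. Partner B has one carbon-carbon double bond, C9-C6. C9 bears the methoxy group and C6 bears the nitro group. C4-C9 forms. C3-C6 forms. That closes a ring of six carbons in the product. C1-C8 rises to a double bond. C4-C1 drops to a single bond, and C8-C3 drops to a single bond as well. C9-C6 drops to a single bond too. The endo path is the one in question.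

Now the forecast. The forecaster reasoned that the two partners are electronically mismatched. It thought that the trifluoromethyl group would make partner A a poor donor. It reasoned that the nitro group pulls on C6 while the methoxy group on C9 should feed density back, and that this would blunt the alkene as an electrophile. The forecaster concluded that the barrier should sit above that of a plain pair of this kind.

For the geometry, the forecaster expected two unequal forming bonds. It reasoned that C4 should carry the larger share of the donor orbital, and that C9 should be the natural site of attack on partner B. It expected C4-C9 to be the shorter contact at the saddle point. The forecaster thought that the groups on C3 and C6 would keep C3-C6 long. It assumed that the methoxy and trifluoromethyl groups would soften the polarity, so the inequality should be pronounced but not extreme. The forecaster judged that one contact drawn in and one still open should amount to a central transition state.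

That is the whole forecast. Now I go to the calculation, one item at a time.

I take the geometry as my opening check. The reacting atoms form a ring of six atoms at the saddle point. The optimised structure has a C4-C9 distance of 2.11 Å at the transition state. On this contact, the forecast of 2.10 Å for C4-C9 came out 0.01 Å too short, which counts as a hit. The other contact is next, and there I find a C3-C6 distance of 2.26 Å. The forecast of 2.55 Å for C3-C6 came out 0.29 Å too long. At the far end both contacts are ordinary bonds, with a C4-C9 distance of 1.55 Å at the product end of the path and a C3-C6 distance of 1.55 Å.

Now the energy. I fix the convention once: energies are given in electronic energy at ωB97M-V/def2-TZVP//B3LYP-D3(BJ)/def2-SVP in the gas phase, unless something else is named, and a barrier is counted from the separated molecules. The climb comes out as a barrier of 24.2 kcal/mol in electronic energy above the separated molecules at ωB97M-V/def2-TZVP//B3LYP-D3(BJ)/def2-SVP in the gas phase. For the height, the blind forecast of 26.0 kcal/mol for the barrier in electronic energy above the separated molecules at ωB97M-V/def2-TZVP//B3LYP-D3(BJ)/def2-SVP in the gas phase came out 1.8 kcal/mol too high, which counts as a hit. Beyond the saddle point lies a -41.5 kcal/mol reaction energy in electronic energy between the separate, relaxed molecules of the two sides at ωB97M-V/def2-TZVP//B3LYP-D3(BJ)/def2-SVP in the gas phase.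

One question is left. How far along is the transition state? I need bond orders for that, and a word on what they mean: by bond order is meant the Wiberg bond order in the IAO basis, by charge the IAO charge, at B3LYP-D3(BJ)/def2-SVP. Along the path, the path runs in one stage. In the computed structure, C4-C9 has made 44% of its change in bond order at the transition state, and C3-C6 has made 35% of its change in bond order. I also note that the two forming bonds have made 40% of their change in bond order on average. The old double bonds show a bond order of 1.45 for C4-C1, a bond order of 1.46 for C8-C3 and a bond order of 1.32 for C9-C6. The bond in the middle of the chain shows a bond order of 1.39 for C1-C8. As to where the saddle point sits, the blind forecast that the transition state would be central does not hold: this is an early transition state.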